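What can be read off the reactant as drawn? In `[H]/N=[CH:9]/[C:8](=C)[N:4]=[C:6](C)[CH3:5]` the carbon C8 carries three things: a terminal methylene group by a double bond, the imine carbon C9, and the nitrogen N4. N4 is doubly bonded to C6, and C6 bears two methyl groups, one of which is C5 with the hydrogen H5. C9 is the carbon of an imine whose nitrogen bears a hydrogen.

Which bonds change on each branch of the fork? Channel 1 is `[H]/N=[CH:9]/[C:8](=C)[N:4]=[C:6](C)[CH3:5]>>C=[C:8]=[N:4][C:6](C)=[CH2:5].N=[CH2:9]`. C9-H5 forms, C5-H5 breaks and C8-C9 breaks, and the reacting atoms make a ring of six atoms at the transition state. Two molecules stand on the product side, `C=C=NC(=C)C` and `C=N`. Channel 2 is `[H]/N=[CH:9]/[C:8](=C)[N:4]=[C:6](C)C>>[H]/N=[CH:9]/[N+:4](=[C:6](C)C)[C-:8]=C`. Here C9-N4 forms and C8-C9 breaks, in a ring of three atoms, and the single product `[H]/N=[CH:9]/[N+:4]([C-:8]=C)=[C:6](C)C` is drawn with a positive formal charge on N4 and a negative one on C8.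

What would one expect from the structures alone? The forecaster reasoned that the six-membered hydrogen transfer of channel 1 would spread the reorganisation of the bonds over several atoms. It expected the loss of a carbon-carbon bond and the cumulated product to keep that channel demanding. For channel 2 the forecaster pictured a tight three-centre arrangement that should carry much of the product's charge separation. The forecaster thought that the carbanion on C8 would be only weakly stabilised, and that no solvent would relieve the charges. The forecaster expected that channel 1 would have the lower barrier, and that the gap would be wide.

In what terms are the energies given? As a convention, unless something else is named, an energy here is an electronic energy at B3LYP-D3/TZVP in the gas phase, and a barrier is counted from the reactant as the data set optimised it on its own. The energies are the RGD1 data set's own, at B3LYP-D3/TZVP; the set assigned each saddle point to its reaction with a trained classifier and reports no path followed from any of them at a DFT level; bond orders and charges are ours, at B3LYP-D3(BJ)/def2-SVP on the data set's geometries.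

On the two barriers: the blind forecast that channel 1 would have the lower barrier holds: the barrier in electronic energy at B3LYP-D3/TZVP in the gas phase (above the reactant as the data set optimised it on its own) on channel 1, 76.4 kcal/mol, is lower than that on channel 2, 78.8 kcal/mol. As for the distance between them, the blind forecast of 15.0 kcal/mol for the gap by which channel 1 would lie below the other, both barriers taken in electronic energy at B3LYP-D3/TZVP in the gas phase (above the reactant as the data set optimised it on its own), came out 12.6 kcal/mol too large.

How large is the gap? In the calculation, the barrier in electronic energy at B3LYP-D3/TZVP in the gas phase (above the reactant as the data set optimised it on its own) of channel 2 lies 2.4 kcal/mol above that of channel 1. The verdict on that gap: channel 1 and channel 2 lie too close to name a winner.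

What does the saddle point of channel 1 look like? The optimised structure has lengths of 1.21 Å for C9-H5 and 1.63 Å for C5-H5 and 1.88 Å for C8-C9 at the transition state of channel 1. For what follows, the bond orders are of Wiberg's kind, in the IAO basis, at B3LYP-D3(BJ)/def2-SVP on the data set's geometries. By that measure, the three forming and breaking bonds have made 64% of their change in bond order on average at the transition state of channel 1, and the transition state of channel 1 is late. Among the three bonds, C9-H5 is further along than C8-C9 at the transition state of channel 1, and C5-H5 is further along than C8-C9 at the transition state of channel 1.

And that of channel 2? Its three-membered ring shows lengths of 1.57 Å for C9-N4 and 1.75 Å for C8-C9 at the transition state of channel 2. There the two forming and breaking bonds have made 57% of their change in bond order on average, and the transition state of channel 2 is central. Of its two bonds, at the transition state of channel 2, C9-N4 is further along than C8-C9.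

How evenly do the bonds change on each branch? The synchronicity at the transition state of channel 1, 0.90, is larger than that at the transition state of channel 2, 0.78.

Where do the product sides lie? The reaction energy in electronic energy at B3LYP-D3/TZVP in the gas phase (between the molecules of the two sides, each as the data set optimised it on its own) on channel 2, 57.3 kcal/mol, is higher than that on channel 1, 36.0 kcal/mol.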